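`[Pd+:6]<-1<-2(<-[P:1](c3ccccc3)(CC[P:3]1(c1ccccc1)c1ccccc1)c1ccccc1)(<-[CH2:5]=[CH:4]2C(OC)=O)[c:2]1cc(cnc1)N1[C@@H]2[C@H](C1)CNC2`

A pyridine ring, held through its carbon C2, and methyl acrylate, held side-on through C4 and C5, sit next to the palladium in this step: `[Pd+:6]<-1<-2(<-[P:1](c3ccccc3)(CC[P:3]1(c1ccccc1)c1ccccc1)c1ccccc1)(<-[CH2:5]=[CH:4]2C(OC)=O)[c:2]1cc(cnc1)N1[C@@H]2[C@H](C1)CNC2>>[Pd+:6]1<-2<-3(<-[P:1](CC[P:3]3(c3ccccc3)c3ccccc3)(c3ccccc3)c3ccccc3)<-[cH]3c(cnc[c:2]32[CH2:5][C@@H:4]1C(OC)=O)N1[C@@H]2[C@@H](CNC2)C1`. At the start Pd6 bears bis(diphenylphosphino)ethane. The pyridine also carries a fused bicyclic diamine, joined through a ring nitrogen, and the methyl ester hangs on C4, which leaves C5 as the bare methylene end of the alkene. The change drawn is an insertion of an alkene into a bond between cationic palladium and an aryl carbon. In the drawing C2-C5 forms while Pd6-C5 breaks and Pd6-C2 loosens. The origin of both geometries and energies is OrbMol v2, a neural network potential. The alkene starts near the plane of the other ligands, so no turn from an upright form is in the barrier. On Pd6, C2 lies opposite P1 at the start and C4 opposite P3 at the end; forms with the ligands rearranged were not examined. In the drawn end form, C2 carries the methylene C5, and C5 leads on to C4, which holds both the palladium and the ester. At the end the ring that moved is held side-on by Pd6, through C2 and a neighbouring carbon, drawn as two arrows.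

The forecaster was given the structures, the type of step, the method and a remark on the start, but no number. The forecaster took the cationic metal on its rigid chelate to be electrophilic, with a clear site for the alkene in the square plane and little rotation cost to pay. It reasoned that the aryl group migrated to C5, the unsubstituted end of the acceptor alkene, and that the metal settled on C4 beside the ester, where the carbonyl stabilised the new bond to carbon. It judged that the amino group enriched the aryl ring and helped it migrate, with the ring nitrogen offsetting this a little, and that P1 weakened the bond from the metal to C2, which together pointed to a moderate barrier. The forecaster judged that trading a contact between metal and alkene and a pi bond for a carbon-carbon sigma bond made the step clearly exothermic, yet reasoned that the unsaturated cation, held only by side-on contact with ring carbons, limited the gain. For the saddle point it pictured a compact cyclic arrangement of the reacting atoms, with the bond from the metal to C2 stretched only modestly, as contact with the metal persisted afterwards.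

How does the new carbon bond develop? C2-C5 moves from 2.67 Å through 2.06 Å in the transition state to 1.52 Å, and the guess of 2.03 Å for C2-C5 at the transition state came out 0.03 Å too short. How does the metal hold on to the aryl carbon? Pd6-C2 runs from 2.06 Å in the first minimum to 2.13 Å in the transition state, and for Pd6-C2 at the transition state the guess, 2.13 Å, equals what was computed. What of the methylene end? Pd6-C5 moves from 2.33 Å in the first minimum to 2.31 Å in the transition structure and to 2.73 Å in the second minimum. And the carbon that keeps the metal? Pd6-C4 is 2.13 Å in the transition structure and 2.09 Å in the second minimum. What happens inside the alkene itself? C4-C5 measures 1.42 Å at the saddle, against 1.36 Å in the first minimum and 1.53 Å in the second minimum. What do the phosphorus atoms do meanwhile? At the transition state Pd6-P1 measures 2.30 Å; it is 2.36 Å in the first minimum and 2.25 Å in the second minimum. Pd6-P3 runs from 2.28 Å in the first minimum to 2.31 Å at the saddle and to 2.38 Å in the second minimum.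

OrbMol v2 approximates ωB97M-V/def2-TZVPD, and a small network taught at that level on similar steps corrected the electronic energies. The complex bears a single positive charge in all, with no counterion. Counting starts at the starting form, in gas-phase electronic energy. The insertion crosses a 6.5 kcal/mol barrier. One starting conformer lies behind the barrier. The guess for the barrier, 13.0 kcal/mol, proved 6.5 kcal/mol too high. Where does the step end up? Counted from the start, the final form is 22.7 kcal/mol lower, and for end minus start the forecast came to -14.0 kcal/mol, 8.7 kcal/mol too high. Only this step of the cycle was calculated.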